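The forecaster reasoned that `CC(C)CCN` would shed both hydrogens from the one carbon next to the amino group. As drawn, the step is `CC(C)C[CH2:1][NH2:9]>>CC(C)C[C-:1]=[NH2+:9].[H][H]`: C1-H1a breaks, C1-H1b breaks, H1a-H1b forms, and the three reacting atoms make up a three-membered ring at the transition state. C1 is left with two substituents and a formal negative charge beside a formally positive N9.

The forecaster argued that the nitrogen lone pair would fill the empty orbital on C1, and it reasoned that the product would be viable only through this donation. The forecaster judged the isobutyl chain to be a spectator that would contribute next to nothing. Two bonds from carbon to hydrogen would be given up for one bond between the hydrogens and a partial double bond to nitrogen, so the forecaster expected a costly step. It reasoned that the orbital arrangement of such an extrusion would be unfavourable, and it expected a transition state already close in appearance to the separated fragments. On geometry, the forecaster pictured an unsymmetrical departure in which one hydrogen would travel further from C1 than the other. H1a-H1b was expected to stand close to its final length, while C1-H1a should be clearly stretched but still intact.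

The geometry of the saddle point comes before any energy. The calculation gives C1-H1a at 1.10 Å at the reactant end of the path and C1-H1b at 1.11 Å. At the saddle point it locates H1a-H1b at 1.04 Å and C1-H1a at 1.23 Å and C1-H1b at 1.90 Å at the transition state, and the released molecule ends with H1a-H1b at 0.77 Å at the product end of the path. For the two bonds at carbon, C1-H1a at the transition state, 1.23 Å, is shorter than C1-H1b, 1.90 Å.

Lengths alone leave open how much bonding remains, and for that question the charges are IAO charges and the bond orders are of Wiberg's kind, in the IAO basis, at B3LYP-D3(BJ)/def2-SVP. By this measure the calculation finds that C1-H1b stands at 53% of its change in bond order at the transition state, while C1-H1a stands at 35% of its change in bond order and H1a-H1b stands at 34% of its change in bond order. On the whole set, the three forming and breaking bonds have made 41% of their change in bond order on average. The bond to nitrogen shows a bond order of 1.40 for C1-N9. The departing hydrogen carries 0.09 e on H1b at the reactant end of the path and then -0.19 e on H1b at the transition state. As for the course of the path, along the path the bonds change in one stage.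

The remaining question is what this costs, and here energies are given in electronic energy at ωB97M-V/def2-TZVP//B3LYP-D3(BJ)/def2-SVP in the gas phase, unless something else is named, and a barrier is counted from the minimum at the reactant end of the path. The calculation gives a reaction energy of 59.0 kcal/mol in electronic energy between the minima at the two ends of the path at ωB97M-V/def2-TZVP//B3LYP-D3(BJ)/def2-SVP in the gas phase. The dependence of the climb on the functional is also available: on this one geometry the barrier in electronic energy above the minimum at the reactant end of the path in the gas phase comes to 77.7 kcal/mol at B3LYP-D3(BJ)/def2-SVP, 86.2 kcal/mol at M06-2X/def2-TZVP and 83.8 kcal/mol at ωB97M-V/def2-TZVP.

The verdicts can now be taken item by item. On the barrier, the blind forecast of 85.0 kcal/mol for the barrier in electronic energy above the minimum at the reactant end of the path at ωB97M-V/def2-TZVP//B3LYP-D3(BJ)/def2-SVP in the gas phase came out 1.2 kcal/mol too high, which counts as a hit. On the new bond between the hydrogens, the blind forecast of 0.98 Å for H1a-H1b at the transition state came out 0.06 Å too short, which counts as a hit. On the carbon-hydrogen bond that was asked about, the forecast of 1.45 Å for C1-H1a came out 0.22 Å too long. On the position of the saddle point along the path, the blind forecast that the transition state would be late does not hold: the transition state is central.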